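`CC1=C[C@H](O)[C@H]2C[C@](C)(O)CC[C@@H]2[C@@]1(C)[C:4](C)=[O:6].[IrH+:1]1<-2<-3<-4<-5(<-[cH]6[cH-]5[cH]2[cH]3[cH]46)<-[NH2:5]CC[N:2]1S(C)(=O)=O`

The fused carbocyclic skeleton with its hydroxyl groups and ring alkene stays the same on both sides of the step, as does the sulfonyl group on N2: `CC1=C[C@H](O)[C@H]2C[C@](C)(O)CC[C@@H]2[C@@]1(C)[C:4](C)=[O:6].[IrH+:1]1<-2<-3<-4<-5(<-[cH]6[cH-]5[cH]2[cH]3[cH]46)<-[NH2:5]CC[N:2]1S(C)(=O)=O>>CC1=C[C@H](O)[C@H]2C[C@](C)(O)CC[C@@H]2[C@@]1(C)[C@H:4](C)[OH:6].[Ir+:1]1<-2<-3<-4<-5([N:2](CC[NH:5]1)S(C)(=O)=O)<-[cH]1[cH]5[cH]4[cH-]2[cH]13`. OrbMol v2 (a neural network potential) supplied both geometries and energies. The ligands of Ir1 at the start include cyclopentadienyl and a mesylated ethylenediamine. A bridge of methylene groups joins N2 and N5, and these nitrogens hold Ir1 in a chelate ring. H1 sits on Ir1 as a hydride, H5 sits on N5, and the acetyl group on the quaternary ring carbon holds C4 and O6. The charges drawn on the metal and on its ring cancel, and the complex is neutral. The drawing shows a transfer of two hydrogens, one from iridium and one from nitrogen, to a carbonyl group. By the drawing, C4-H1 and O6-H5 form while Ir1-H1 and N5-H5 break. The acetyl group thereby becomes a secondary alcohol, with C4 drawn as a new stereocentre, while the metal keeps both nitrogens and gives up its hydride. The two molecules lie together as a single complex at the start and at the end.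

The drawing leaves several questions open. How far has each hydrogen travelled at the transition state? What happens to the carbonyl group and the chelate ring along the way? How much energy does the passage cost, and where does the end lie against the start?

The breaking bonds come first. At the start Ir1-H1 is 1.59 Å, at the saddle point 1.86 Å, and N5-H5 is 1.02 Å at the start and 1.25 Å at the transition state. The carbonyl bond of the acetyl group follows them: O6-C4 moves from 1.21 Å through 1.33 Å at the saddle point to 1.42 Å. At the saddle point the hydride lies nearer to carbon than to the metal but still bridges both, and the proton is on the move. At the transition state the angle Ir1-H1-C4 comes to 142°, and the angle N5-H5-O6 is 165° in the transition structure. No length is given for O6-H5 in the transition state, where the method is less sure. The forming bonds complete the picture of the alcohol. C4-H1 moves from 1.26 Å at the saddle point to 1.10 Å at the end, and O6-H5 is 0.97 Å at the end. The chelate ring takes part as well. At the saddle point Ir1-N5 is 2.08 Å; it is 2.13 Å at the start and 1.94 Å at the end, and Ir1-N2 is 2.15 Å at the start, 2.11 Å at the saddle and 2.01 Å at the end.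

The energies come last. OrbMol v2 aims to copy ωB97M-V/def2-TZVPD, and a small network taught at that level on similar steps corrected its electronic energies. The electronic energies contain no zero-point energy, and a hydrogen moves in this step. Numbers mean gas-phase electronic energy, measured from the starting form. The path from the hydride complex to the alcohol complex crosses a saddle point 32.4 kcal/mol above the start. Only one starting conformer and arrangement of the partners was followed. The step ends 12.3 kcal/mol above its start.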